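In `O=C[C@H:3]1[CH2:9][C:4](c2ccccc2)=[N:6]1>>O=C/[CH:3]=[N:6]/[C:4](c1ccccc1)=[CH2:9]` one bond has to be broken and no new pair of atoms has to be joined: C9-C3 breaks, and the other three bonds of the ring change order. C9-C4 rises to a double bond, N6-C3 rises to a double bond, and C4-N6 drops to a single bond. The four-membered ring of the reactant carries the aldehyde group on C3 and the phenyl group on C4, and C9 is its methylene carbon. In the product the chain runs from the aldehyde group through C3, N6 and C4 to a methylene end at C9, with the phenyl group still on C4. The step drawn here, read from left to right, is a four-electron ring opening of a 1-azetine. The transition state of this step has the aldehyde carbonyl group s-trans to the forming N6-C3 double bond.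

How high is that saddle point? And which of the numbers that can be quoted for it is "the barrier": in which kind of energy, and counted from which minimum? To settle the terms, the level is ωB97M-V/def2-TZVP//B3LYP-D3(BJ)/def2-SVP in the gas phase and the energies are given in electronic energy, unless something else is named; a barrier is counted from the reactant at its lowest located minimum. On that footing the step has a 35.9 kcal/mol barrier in electronic energy above the reactant at its lowest located minimum at ωB97M-V/def2-TZVP//B3LYP-D3(BJ)/def2-SVP in the gas phase.

What does each further term do to this figure? The first kind beyond the bare electronic energy carries the zero-point term, and there the step has a 34.2 kcal/mol barrier in electronic energy with zero-point energy above the reactant at its lowest located minimum at ωB97M-V/def2-TZVP//B3LYP-D3(BJ)/def2-SVP in the gas phase. Enthalpy is the next kind, with a 34.2 kcal/mol barrier in enthalpy above the reactant at its lowest located minimum at ωB97M-V/def2-TZVP//B3LYP-D3(BJ)/def2-SVP in the gas phase.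

The free energy of activation is the difference in Gibbs free energy between the transition state and the reactant, the quantity that fixes the rate constant in transition-state theory. In the harmonic treatment the step has a 34.5 kcal/mol barrier in free energy (harmonic, 1 atm) above the reactant at its lowest located minimum at ωB97M-V/def2-TZVP//B3LYP-D3(BJ)/def2-SVP in the gas phase. Treating the low modes after Grimme gives a 34.3 kcal/mol barrier in free energy (low modes after Grimme, 1 atm) above the reactant at its lowest located minimum at ωB97M-V/def2-TZVP//B3LYP-D3(BJ)/def2-SVP in the gas phase. The standard state closes the series: the harmonic treatment now gives a 34.5 kcal/mol barrier in free energy (harmonic, 1 M) above the reactant at its lowest located minimum at ωB97M-V/def2-TZVP//B3LYP-D3(BJ)/def2-SVP in the gas phase, and the treatment after Grimme gives a 34.3 kcal/mol barrier in free energy (low modes after Grimme, 1 M) above the reactant at its lowest located minimum at ωB97M-V/def2-TZVP//B3LYP-D3(BJ)/def2-SVP in the gas phase. As a shift, going from electronic energy to free energy (low modes after Grimme, 1 M) at B3LYP-D3(BJ)/def2-SVP in the gas phase lowers the barrier, counted from the reactant at its lowest located minimum, by 1.6 kcal/mol.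

From where is the count taken? The reactant is a single molecule, so no separated partners and no complex of two partners enter here. The path itself supplies a zero of its own, and from there the step has a 35.4 kcal/mol barrier in electronic energy above the minimum at the reactant end of the path at ωB97M-V/def2-TZVP//B3LYP-D3(BJ)/def2-SVP in the gas phase.

Where does the step lead? It ends at the open chain `C=C(/N=C/C=O)c1ccccc1`. The step has a reaction energy in electronic energy between the minima at the two ends of the path at B3LYP-D3(BJ)/def2-SVP in the gas phase that comes to -4.8 kcal/mol. It also has a reaction energy in electronic energy between the minima at the two ends of the path at ωB97M-V/def2-TZVP//B3LYP-D3(BJ)/def2-SVP in the gas phase that comes to 0.2 kcal/mol.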